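`O=[c:7]1[o:6][n:1][c:3](-[c:5]2ccccn2)[o:2]1>>O=[C:7]=[O:6].c1cc[c:5]([N:1]=[C:3]=[O:2])nc1`

`O=[c:7]1[o:6][n:1][c:3](-[c:5]2ccccc2Cl)[o:2]1>>O=[C:7]=[O:6].Clc1cccc[c:5]1[N:1]=[C:3]=[O:2]`

As drawn, from left to right, either reaction is a loss of carbon dioxide from a dioxazolone to an isocyanate (the Lossen type).

The single change between the two structures is the group on C3: a pyridine ring in the 2-pyridyl member, a chlorobenzene ring in the 2-chlorophenyl member. Each reactant is a dioxazolone, a five-membered ring. Its ring atoms run from C3 through O2, C7, O6 and N1 back to C3; N1 is double-bonded to C3, and C7 carries a carbonyl oxygen outside the ring. The changed group is joined to C3 through C5, one of its own ring carbons. It therefore stands on a reacting atom, and its point of attachment is itself a reacting atom. In the 2-pyridyl member the ring nitrogen is bonded directly to C5; in the 2-chlorophenyl member the chlorine stands on the ring carbon next to C5. The bond changes are alike in both members: C5-N1 forms, C5-C3 breaks, N1-O6 breaks and C7-O2 breaks. C3-O2 rises to a double bond, and O6-C7 rises to a double bond. The products of each reaction are carbon dioxide, made up of C7, O6 and the carbonyl oxygen, and an isocyanate in which C5 is bonded to N1, with the chain running on through C3 to O2.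

All barriers here are electronic energies from one level, B3LYP-D3(BJ)/def2-SVP; no lower barrier is named where the two lie within 1.0 kcal/mol; the geometries come from the gas phase for both media; the two barriers have the same kind of zero: the reactant at its lowest located minimum. In the gas phase the barrier is 41.5 kcal/mol for the 2-pyridyl member and 39.2 kcal/mol for the 2-chlorophenyl member, a gap of 2.3 kcal/mol with the 2-chlorophenyl member as the lower. The 2-pyridyl member comes to a barrier of 41.3 kcal/mol in a conductor-like polarizable continuum model of toluene, the 2-chlorophenyl member to one of 39.1 kcal/mol; between the two lies a gap of 2.2 kcal/mol, the 2-chlorophenyl member being the lower. Between the gas phase and the conductor-like model of toluene the two barriers move by -0.2 kcal/mol (the 2-pyridyl member) and -0.1 kcal/mol (the 2-chlorophenyl member); with its sign, as the 2-chlorophenyl member's barrier less the 2-pyridyl member's, the gap reads -2.3 kcal/mol and then -2.2 kcal/mol: a move of 0.1 kcal/mol. Taking the counted pairs of the class together, 269 pairs of 190 reactions, a single barrier moves by a median of 0.4 kcal/mol, the gap of a pair by a median of 0.2 kcal/mol, signs left aside; eight of ten gaps stay within 0.5 kcal/mol; 63 of the pairs have a gap that is called in the gas phase: in the conductor-like model of toluene the order is kept in 54 of these, turned round in none and too close to call in 9; this pair is among those counted. Should a further pair of this class come up, take the gap in the gas phase as the estimate of the gap in the conductor-like model of toluene, usually to within 0.5 kcal/mol; the barriers themselves move at least twice as far: 0.4 kcal/mol in the median against 0.2 kcal/mol; these numbers are on the change of medium alone, not on how true the continuum model is. Worked on this pair: a move of 0.1 kcal/mol, within the allowance of 0.5 kcal/mol; the pair's order holds: the 2-chlorophenyl member has the lower barrier in the gas phase and in the conductor-like model of toluene.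

How often such an estimate holds was counted on some computed cases of the class; for further cases it may hold less often.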